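Bonds to track in `c1cc([C:3]2=[CH:9]CCC[C@H:4]2[N:5]=[N+:2]=[N-:6])co1>>c1cc([C:3]2=[CH:4]CCC[C@@H:9]2[N:6]=[N+:2]=[N-:5])co1`: N6-C9 forms and N5-C4 breaks. As drawn, from left to right, this step is a [3,3]-sigmatropic shift of an allylic azide (Winstein rearrangement). The two sides of this step are mirror images of one molecule, which a drawing without stereo marks does not show: the step is degenerate.

Now the drawing, atom by atom. C4 bears one hydrogen and the azide, joined through N5. N2 is the middle nitrogen of the azide and N6 is its open end. C3 carries the furan ring and is double-bonded to C9, which bears one hydrogen. The carbocycle has six ring atoms, and three methylene groups link C9 to C4. On the right-hand side the azide hangs from C9 through N6, so C3-C9 drops to a single bond and C4-C3 rises to a double bond. N6-N2 and N2-N5 are drawn double on both sides.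

Open questions, then. How long are the forming and breaking bonds at the saddle point? Is one stretched past the other? N6-C9 at the transition state, 2.18 Å, and N5-C4, 2.16 Å, are about the same. For reference, the calculation has N5-C4 at 1.49 Å at the reactant end of the path and N6-C9 at 1.49 Å at the product end of the path.

Length is one measure and bond order is another. Note for later: the bond orders are of Wiberg's kind, in the IAO basis and the charges are IAO charges, at B3LYP-D3(BJ)/def2-SVP. Has the new bond gained as much as the old one has given up? The optimised saddle point has N6-C9 with a bond order of 0.31 at the transition state and N5-C4 with a bond order of 0.33. As progress, N6-C9 has made 33% of its change in bond order, and N5-C4 has made 65% of its change in bond order. Along the path N6-C9 lags behind N5-C4.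

What do the carbon frame and the azide look like at that point? The carbon frame has C4-C3 with a bond order of 1.39 at the transition state and C3-C9 with a bond order of 1.41. The azide has N6-N2 with a bond order of 1.90 and N2-N5 with a bond order of 1.90.

The open end of the azide and C9 are the atoms that meet, so what happens to their charges? The reactant side has N6 with a charge of -0.20 e at the reactant end of the path and C9 with a charge of -0.13 e. The saddle point has N6 with a charge of -0.33 e at the transition state and C9 with a charge of -0.03 e.

Where on the path does the saddle point lie, and what else is there along the way? On average the two forming and breaking bonds stand at 49% of their change in bond order. The transition state is central, and the path has a single stage.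

Only now the height. For the energies: energies are given in free energy (harmonic, 1 atm) at B3LYP-D3(BJ)/def2-TZVP//B3LYP-D3(BJ)/def2-SVP in the gas phase, unless something else is named, and a barrier is counted from the reactant at its lowest located minimum. How much does the crossing cost? The calculation arrives at a barrier in free energy (harmonic, 1 atm) above the reactant at its lowest located minimum at B3LYP-D3(BJ)/def2-TZVP//B3LYP-D3(BJ)/def2-SVP in the gas phase that comes to 22.7 kcal/mol. And where does the step end? It closes with a reaction energy of 0.0 kcal/mol in free energy (harmonic, 1 atm) between the separate, relaxed molecules of the two sides at B3LYP-D3(BJ)/def2-TZVP//B3LYP-D3(BJ)/def2-SVP in the gas phase.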